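The alkyne `CC(C)C[C:5]#[CH:4]` ends in C4, a terminal carbon with one hydrogen on it, and its inner carbon C5 carries an isobutyl group, joined through a methylene. Its partner is methanesulfenic acid, `C[S:8][OH:9]`: the sulfur S8 carries a methyl group and the oxygen O9, and O9 carries the hydrogen H9. Neither molecule has a ring or a formal charge. The acid adds across the triple bond. O9-H9 breaks and H9 goes over to the inner carbon, where C5-H9 forms, while the sulfur goes onto the terminal carbon, where C4-S8 forms, all in the same step. C5-C4 drops to a double bond, and S8-O9 rises to a double bond. The product, `CC(C)C/[CH:5]=[CH:4]/[S@@:8](C)=[O:9]`, is a vinyl sulfoxide, with C4 and C5 each bearing one hydrogen on the new double bond and O9 standing on S8 with no hydrogen left.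

A card (a summary in numbers, counted over reactions of one class) of this reaction's class rests on 43 reactions that we have computed ourselves; each is, as drawn, a syn addition of a sulfenic acid to an alkyne over five centres, giving the vinyl sulfoxide; all of them pair a terminal alkyne with methanesulfenic acid or another sulfenic acid; for each the path counted is the one that forms the new stereogenic double bond in the (E) form. From one of the card's reactions to the next the group on the triple bond and the group on the sulfur of a sulfenic acid change; nothing else that is drawn differs among them. Electronic energies throughout, at ωB97M-V/def2-TZVP//B3LYP-D3(BJ)/def2-SVP in the gas phase; barriers are measured from the separated molecules. The barriers on the card centre on a median of 14.5 kcal/mol and, for eight of ten, stay between 9.9 kcal/mol and 17.8 kcal/mol. Estimating each member by the median of all the others gives a mean absolute error of 2.6 kcal/mol, and 42% of the members come out within two kcal/mol. The other members' median gives this reaction 14.5 kcal/mol. This reaction's calculated barrier is 16.2 kcal/mol. That lies inside the span of the card's middle eight tenths. The estimate missed by 1.7 kcal/mol, too low; that is smaller than the card's mean error of 2.6 kcal/mol. At the saddle point, in eight of ten of the card's reactions C5-H9 measures between 1.41 Å and 1.57 Å; the card's estimate is 1.49 Å, the calculated length 1.45 Å; in eight of ten of the card's reactions C4-S8 measures between 2.28 Å and 2.38 Å; the card's estimate is 2.33 Å, the calculated length 2.34 Å; in eight of ten of the card's reactions O9-H9 measures between 1.09 Å and 1.19 Å; the card's estimate is 1.14 Å, the calculated length 1.16 Å.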